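`c1ccc([C:3]([CH:2]=[CH2:8])=[CH2:4])cc1.N#C[C:6]#[CH:9]`

Notes on the phenyl/methyl pair. Both reactions use the same partner, `[CH:9]#[C:6]C#N`, with C6 carrying the cyano group and C9 carrying one hydrogen at the two ends of the triple bond. The four-carbon diene frame is also shared: C4 doubly bonded to C3, C3 singly bonded to C2, C2 doubly bonded to C8. In both reactions two bonds form, C8-C6 and C4-C9, and a six-membered ring closes. The phenyl reaction, drawn with labels: `c1ccc([C:3]([CH:2]=[CH2:8])=[CH2:4])cc1.N#C[C:6]#[CH:9]>>N#C[C:6]1=[CH:9][CH2:4][C:3](c2ccccc2)=[CH:2][CH2:8]1`. The methyl member starts from the diene `C=CC(=C)C`.

The one change is the group on C3, phenyl in one member and methyl in the other. Where does that put it relative to the reacting atoms? C3 forms neither new bond. It is directly joined to C4, an atom that gains a bond, and to C2, which gains none, and C8 is reached from C3 through C2. On the way to the ring, C3-C4 and C2-C8 drop to single bonds, C6-C9 drops to a double bond and C2-C3 rises to a double bond.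

Open questions for later me. Does swapping the group move the barrier, in which direction, and by how much? Which new bond differs between the two transition states, C4-C9 beside the group or C8-C6 at the other end? How evenly do the two bonds change, and where does the step end?

Energies now. Unless something else is named, barriers are counted from the separated molecules and given in electronic energy, in the gas phase, at ωB97M-V/def2-TZVP//B3LYP-D3(BJ)/def2-SVP. In the calculation, from the methyl member to the phenyl member the barrier in electronic energy above the separated molecules at ωB97M-V/def2-TZVP//B3LYP-D3(BJ)/def2-SVP in the gas phase goes down by 1.4 kcal/mol, from 19.9 kcal/mol to 18.5 kcal/mol.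

On to the transition states, one bond at a time. By bond order is meant the Wiberg bond order in the IAO basis, at B3LYP-D3(BJ)/def2-SVP. Beside the group stands C4, where C4-C9 forms. What does this bond look like in each member? The two members are about the same in the C4-C9 distance and the mean share of their change in bond order that the two forming bonds have made, all at the transition state. Taking each member on its own, C4-C9 is further along than C8-C6 at the transition state of the phenyl member, and at the transition state of the methyl member, C4-C9 is further along than C8-C6.

Then the other end of the diene, C8, joined to C3 through C2. How long is C8-C6 in each member? C8-C6 at the transition state of the phenyl member, 2.65 Å, is longer than that bond at the transition state of the methyl member, 2.56 Å. Inside the phenyl member, C4-C9 at the transition state of the phenyl member, 2.08 Å, is shorter than C8-C6, 2.65 Å. Inside the methyl member, C8-C6 at the transition state of the methyl member, 2.56 Å, is longer than C4-C9, 2.10 Å.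

How evenly do the two new bonds change? The synchronicity at the transition state of the methyl member, 0.66, is larger than that at the transition state of the phenyl member, 0.58. As for the place along the path, the transition state is early in both members.

The step ends at the ring `N#C[C:6]1=[CH:9][CH2:4][C:3](c2ccccc2)=[CH:2][CH2:8]1` for phenyl and `C[C:3]1=[CH:2][CH2:8][C:6](C#N)=[CH:9][CH2:4]1` for methyl, each with the group still on C3 and with C2-C3 and C6-C9 as the two ring double bonds. Comparing the two ends of the step, the reaction energy in electronic energy between the separate, relaxed molecules of the two sides at ωB97M-V/def2-TZVP//B3LYP-D3(BJ)/def2-SVP in the gas phase for the methyl member, -68.9 kcal/mol, and that for the phenyl member, -69.3 kcal/mol, are about the same.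

Does the C8-C6 distance at the transition state go along with the barrier here?

In this pair the lower barrier in electronic energy above the separated molecules at ωB97M-V/def2-TZVP//B3LYP-D3(BJ)/def2-SVP in the gas phase goes with the longer C8-C6 distance at the transition state.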